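`[CH2:5]=[NH+:3][CH2-:2].CCC[C:6](C)=[CH2:8]`

Two new carbon-carbon bonds have to be made in this step, C5-C8 and C2-C6: `[CH2:5]=[NH+:3][CH2-:2].CCC[C:6](C)=[CH2:8]>>CCC[C@@:6]1(C)[CH2:2][NH:3][CH2:5][CH2:8]1`. Nothing is drawn as breaking outright, but C5-N3 drops to a single bond, and C8-C6 drops to a single bond. The step drawn here, read from left to right, is a 1,3-dipolar cycloaddition of an azomethine ylide to an alkene.

Start with the left-hand partner, `[CH2:5]=[NH+:3][CH2-:2]`. N3 stands in the middle, with the formal plus charge and one hydrogen. C2 carries the formal minus charge, and C5 is joined to N3 by the double bond. Both of these outer carbons hold two hydrogens. The alkene `[CH2:8]=[C:6](C)CCC` has a methylene end at C8, while C6 carries a methyl group and a propyl chain.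

The drawing fixes which way round the pieces join: C5 goes to the methylene end C8, and C2 goes to the substituted carbon C6. So the five-membered ring of `CCC[C@:6]1(C)[CH2:8][CH2:5][NH:3][CH2:2]1` runs N3, C5, C8, C6, C2 and back to N3. The nitrogen ends up neutral with its one hydrogen, and C6 ends up with four different neighbours. The path followed here is the exo one.

For the numbers that come next, here the level is B3LYP-D3(BJ)/def2-SVP in the gas phase, energies are told in electronic energy and a barrier is measured from the complex of the two partners, save where something else is named. For the bonds, the bond orders are of Wiberg's kind, in the IAO basis.

How high is the climb to make this ring? The calculation finds a barrier that comes to 4.6 kcal/mol in electronic energy above the complex of the two partners at B3LYP-D3(BJ)/def2-SVP in the gas phase. Beside it stands a barrier that comes to 6.1 kcal/mol in electronic energy above the complex of the two partners at ωB97M-V/def2-TZVP//B3LYP-D3(BJ)/def2-SVP in the gas phase.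

Where does the transition state lie? The transition state lies at 40% of the stretch of the path in which the bonds change. Early or late is judged here by the bond orders: on average the two forming bonds have come 25% of their way at the transition state (early under 40%, late over 60%), which makes it early; the place on the way, in per cent of the stretch, is a second measure.

The atoms to watch on the way over are C5 and C8 on one side, C2 and C6 on the other. Along these two contacts, the point at 49% of the stretch of the path in which the bonds change has an electronic energy at B3LYP-D3(BJ)/def2-SVP in the gas phase of 3.4 kcal/mol above the complex of the two partners, with 2.36 Å for C5-C8 (bond order 0.39), 2.35 Å for C2-C6 (0.36).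

Do C5-C8 and C2-C6 change one after the other, or as a pair? Along the path C5-C8 and C2-C6 change together. C5-C8 is half changed at 56% of the stretch of the path in which the bonds change, and C2-C6 is half changed at 58% of that stretch.

Now read C5-C8 and C2-C6 once more, at the close of that stretch: the point at 100% of the stretch of the path in which the bonds change has an electronic energy at B3LYP-D3(BJ)/def2-SVP in the gas phase of 48.0 kcal/mol below the complex of the two partners, with 1.68 Å for C5-C8 (bond order 0.95), 1.72 Å for C2-C6 (0.90).

From the point at 100% of that stretch the energy has 11.1 kcal/mol yet to fall to the minimum at the product end of the path. For the step as a whole, the calculation gives a reaction energy of -59.1 kcal/mol in electronic energy between the minima at the two ends of the path at B3LYP-D3(BJ)/def2-SVP in the gas phase. For steps much like this one the more reliable ωB97M-V/def2-TZVP puts the reaction energy about 8 kcal/mol lower than B3LYP-D3(BJ)/def2-SVP does, which would make it about -67 kcal/mol for this step.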